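All the forecaster had in hand were the two drawn molecules, the product, the list of bonds that change, and the method to be used. It saw no energy, no distance and no orbital from the calculation. The reaction as drawn is `N#C[c:2]1[cH:8][cH:5]o[cH:1]1.O=[N+]([O-])[CH:3]=[CH2:4]>>N#C[C:2]1=[CH:8][C@@H:5]2O[C@H:1]1[C@@H:3]([N+](=O)[O-])[CH2:4]2`. To fix the names, partner A is `N#C[c:2]1[cH:8][cH:5]o[cH:1]1`, which bears C1, C2, C5 and C8, and partner B is `[CH2:4]=[CH:3][N+](=O)[O-]`, which bears C3 and C4. Partner A is a five-membered ring with one oxygen atom, and it carries a cyano group on C2. Partner B is a two-carbon alkene with a nitro group on C3 and a methylene end at C4. C5 and C1 are the two ring carbons next to the oxygen. C5-C4 forms and C1-C3 forms, so a new six-membered carbon ring closes with the oxygen left as a bridge across it. In the drawing, C8-C2 rises to a double bond, and C4-C3 drops to a single bond. The approach is the exo one.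

From these structures the forecaster reasoned that both partners were poor in electrons. It thought the cyano group would pull density out of the ring, and it thought the nitro alkene would be a strong taker of electrons. The polarity match between the two should therefore be weak, in the forecaster's view. It also expected the ring to pay for giving up its cyclic stabilisation, so the barrier should come out on the high side.

For the two new bonds the forecaster reasoned that the nitro group would make C4 the keener carbon for electrons. It therefore expected C5-C4 to be the shorter contact at the saddle point and C1-C3 the longer one. The forecaster argued that the cyano group on the neighbouring C2 would make C1 a weaker giver of electrons, which should stretch C1-C3 further. Since the forecaster thought the energy released would be limited, it expected a transition state in the middle of the path.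

Now to the optimised saddle point, where the reacting atoms form a ring of six atoms. The bond to the methylene end comes with a C5-C4 distance of 2.04 Å at the transition state. On that contact, the forecast of 2.15 Å for C5-C4 was 0.11 Å too long, which counts as a hit. At the carbon that bears the nitro group, the optimised structure has a C1-C3 distance of 2.19 Å. The forecast of 2.45 Å for C1-C3 was 0.26 Å too long. For scale, both contacts end up as ordinary single bonds, with a C5-C4 distance of 1.56 Å at the product end of the path and a C1-C3 distance of 1.56 Å.

How far have the bonds come by then? A word on the bookkeeping: charges are IAO charges and bond orders are Wiberg bond orders in the IAO basis, at B3LYP-D3(BJ)/def2-SVP. The analysis shows that C5-C4 stands at 51% of its change in bond order at the transition state, and that C1-C3 stands at 40% of its change in bond order. The old framework is changing in the same step, with C8-C2 with a bond order of 1.49 and C4-C3 with a bond order of 1.39. Over the new bonds, on average the two forming bonds stand at 45% of their change in bond order. As to where the saddle point lies, the blind forecast that the transition state would be central holds: the saddle point is central. In the calculation, along the path the bonds change in one stage.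

The frontier orbitals say which way the electrons are offered: the gap from the HOMO of partner A to the LUMO of partner B at B3LYP-D3(BJ)/def2-SVP, 4.5 eV, is smaller than the gap from the HOMO of partner B to the LUMO of partner A at B3LYP-D3(BJ)/def2-SVP, 7.1 eV.

That leaves the energies, and their convention is this: barriers are counted from the separated molecules; unless something else is named they are given in electronic energy, in the gas phase, at ωB97M-V/def2-TZVP//B3LYP-D3(BJ)/def2-SVP. The whole reaction comes with a -15.3 kcal/mol reaction energy in electronic energy between the separate, relaxed molecules of the two sides at ωB97M-V/def2-TZVP//B3LYP-D3(BJ)/def2-SVP in the gas phase. What does it cost to bend each partner into its shape at the saddle point? At the level of the geometry, the 21.9 kcal/mol of electronic energy to distort partner A, the 13.5 kcal/mol of electronic energy to distort partner B and the electronic interaction energy of -19.6 kcal/mol between them add up to the barrier of 15.8 kcal/mol in electronic energy above the separated molecules at B3LYP-D3(BJ)/def2-SVP in the gas phase. The refined energy on the same geometry yields a 19.3 kcal/mol barrier in electronic energy above the separated molecules at ωB97M-V/def2-TZVP//B3LYP-D3(BJ)/def2-SVP in the gas phase. Against this number, the blind forecast of 24.0 kcal/mol for the barrier in electronic energy above the separated molecules at ωB97M-V/def2-TZVP//B3LYP-D3(BJ)/def2-SVP in the gas phase was 4.7 kcal/mol too high.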